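How high is the barrier of the step `CC(=O)O[C@@H:4]1[O:7][CH:6]=[C:5]1C>>CC(=O)O/[CH:4]=[C:5](\C)[CH:6]=[O:7]`, and which numbers can stand for that barrier?

O7-C4 breaks, O7-C6 rises to a double bond, C5-C4 rises to a double bond, and C6-C5 drops to a single bond. The step drawn here, read from left to right, is a four-electron ring opening of a 2H-oxete. The reactant holds a four-membered ring with one oxygen in it. The open chain of the product carries the ester oxygen at C4, the methyl group at C5 and the aldehyde group at C6.

How high does the saddle point stand above the reactant? How far does that number move from one kind of energy to the next? What do other levels give on the same geometries, and what does a continuum solvent do to it?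

Every barrier needs a convention. Here, barriers are counted from the reactant at its lowest located minimum; unless something else is named they are given in electronic energy, in the gas phase, at ωB97M-V/def2-TZVP//B3LYP-D3(BJ)/def2-SVP. For this saddle point the calculation finds a 21.5 kcal/mol barrier in electronic energy above the reactant at its lowest located minimum at ωB97M-V/def2-TZVP//B3LYP-D3(BJ)/def2-SVP in the gas phase.

Zero-point energy is the first correction, and the step then has a 20.1 kcal/mol barrier in electronic energy with zero-point energy above the reactant at its lowest located minimum at ωB97M-V/def2-TZVP//B3LYP-D3(BJ)/def2-SVP in the gas phase. Enthalpy is the next kind, and here the step has a 20.1 kcal/mol barrier in enthalpy above the reactant at its lowest located minimum at ωB97M-V/def2-TZVP//B3LYP-D3(BJ)/def2-SVP in the gas phase. Free energy in the harmonic treatment comes next, with a 20.2 kcal/mol barrier in free energy (harmonic, 1 atm) above the reactant at its lowest located minimum at ωB97M-V/def2-TZVP//B3LYP-D3(BJ)/def2-SVP in the gas phase for the step.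

The treatment of low modes after Grimme gives each vibration an entropy between that of a harmonic oscillator and that of a free rotor, the closer to the rotor the softer the vibration, while zero-point energy and enthalpy stay harmonic. With that treatment the step has a 20.1 kcal/mol barrier in free energy (low modes after Grimme, 1 atm) above the reactant at its lowest located minimum at ωB97M-V/def2-TZVP//B3LYP-D3(BJ)/def2-SVP in the gas phase.

The last change of kind is the standard state. The treatment after Grimme then comes to a 20.1 kcal/mol barrier in free energy (low modes after Grimme, 1 M) above the reactant at its lowest located minimum at ωB97M-V/def2-TZVP//B3LYP-D3(BJ)/def2-SVP in the gas phase.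

The next question is the level, with the geometries held as they are. On the geometries optimised at B3LYP-D3(BJ)/def2-SVP, the saddle point's and those of the minima on both sides, the barrier in electronic energy above the reactant at its lowest located minimum in the gas phase comes to 18.0 kcal/mol at B3LYP-D3(BJ)/def2-SVP, 23.5 kcal/mol at M06-2X/6-311+G(d,p), 20.4 kcal/mol at PBE0-D3(BJ)/def2-TZVP, 21.4 kcal/mol at ωB97X-D/def2-TZVP and 21.5 kcal/mol at ωB97M-V/def2-TZVP. Against the level of the geometries, in electronic energy in the gas phase, the change from B3LYP-D3(BJ)/def2-SVP to M06-2X/6-311+G(d,p)//B3LYP-D3(BJ)/def2-SVP raises the barrier, counted from the reactant at its lowest located minimum, by 5.5 kcal/mol. For another functional in that comparison, in electronic energy in the gas phase, the change from B3LYP-D3(BJ)/def2-SVP to ωB97X-D/def2-TZVP//B3LYP-D3(BJ)/def2-SVP raises the barrier, counted from the reactant at its lowest located minimum, by 3.4 kcal/mol.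

The medium comes last, in two solvents. For the first solvent, going from the gas phase to the SMD (solvation model based on density) continuum model of acetonitrile at B3LYP-D3(BJ)/def2-SVP, in electronic energy, moves the barrier, counted from the reactant at its lowest located minimum, by 0.6 kcal/mol, which counts as about the same. For the other solvent, going from the gas phase to the SMD (solvation model based on density) continuum model of toluene at B3LYP-D3(BJ)/def2-SVP, in electronic energy, moves the barrier, counted from the reactant at its lowest located minimum, by 0.2 kcal/mol, which counts as about the same.

The step ends with a reaction energy of -22.7 kcal/mol in electronic energy between the minima at the two ends of the path at ωB97M-V/def2-TZVP//B3LYP-D3(BJ)/def2-SVP in the gas phase. The path also has a reaction energy of -28.1 kcal/mol in electronic energy between the minima at the two ends of the path at B3LYP-D3(BJ)/def2-SVP in the gas phase.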